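`C[BH-:7](C)/[O+:1]=[CH:2]/c1ccc(F)cc1`

Notes to self on this one, starting at the reacting atoms as drawn. The boron, B7, carries two methyl groups and a hydrogen, H7, and its fourth bond goes to the oxygen, O1. O1 has a double bond to the carbon C2. C2 carries one hydrogen of its own and a benzene ring, and that ring has a fluorine para to the point of attachment. So the boron end has two methyl groups plus H7, and the carbon end has an aryl group plus one hydrogen. Formal charges: minus on B7, plus on O1, neutral overall. The whole step as drawn: `C[BH-:7](C)/[O+:1]=[CH:2]/c1ccc(F)cc1>>C[B:7](C)[O:1][CH2:2]c1ccc(F)cc1`. As drawn, from left to right, this step is a hydride shift from boron to carbon in the Lewis adduct of a borane and a carbonyl compound.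

Now the bond list, read off the two sides of the arrow. One bond forms, H7-C2, and one breaks, B7-H7. H7 starts on boron and ends on the carbon that carries the aryl group. C2-O1 drops to a single bond. B7-O1 is drawn as a single line on both sides of the arrow.

Then atom by atom, for my own bookkeeping. B7 goes from four neighbours to three: two methyl groups and O1, with no formal charge left on it. C2 goes from three neighbours to four: O1, the aryl group, its original hydrogen and H7. That makes C2 a benzylic methylene carbon in the product. O1 has two neighbours on both sides, B7 and C2, and its formal charge is gone as well. The product is a neutral molecule in which an oxygen links a dimethylboron unit to a para-fluorobenzyl group.

The parts that stay the same across the arrow are worth listing too. The two methyl groups stay on B7. The benzene ring, six carbons, keeps its fluorine and its para pattern. The reacting atoms are four: H7, B7, C2 and O1, with the methyl groups on B7 and the aryl group on C2 right next to them.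

A bond's progress is the share made of its change in Wiberg bond order from end to end of the path; the energies, electronic, in the gas phase, at B3LYP-D3(BJ)/def2-SVP, count from the minimum at the reactant end of the path. This step's barrier is 13.0 kcal/mol and its reaction energy -38.7 kcal/mol. The saddle point has H7-C2 at 1.93 Å (bond order 0.11) and B7-H7 at 1.27 Å (bond order 0.77). There the two forming and breaking bonds have come 15% of their way on the mean; in its class, 85 steps computed alike, the median is 10% and eight of ten lie between 4% and 14%: this step lies at the upper edge of that span, within a point of its end. These steps split at their median reaction energy, -37.5 kcal/mol: the more downhill half has its saddle points at a median of 12%, the other half at 10%: 2 points apart, the more downhill half the further along, but step by step the tie is weak (a correlation of -0.16 between reaction energy and progress; short of -0.50): in this class the two halves do not part clearly; this step is of the more downhill half. Three classes, computed alike and ordered by their median reaction energies, each with that median and, behind it, the median of how far the bonds have come at its saddle points: this step's class, 85 steps: -37.5 kcal/mol, 10%; a transfer of two hydrogens from formic acid to a carbonyl group, drawn as one step, 124 steps: -17.4 kcal/mol, 42%; a Cope rearrangement, 509 steps: -2.0 kcal/mol, 49%. On a next step of this step's class allow for 6 points to either side of the class's median: eight of ten or more of its steps lie within that.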